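Take the step as drawn, and start with the groups at its reacting atoms: `CO[CH:9]=[C:7]=O.CC[C:4](C)=[C:8]=O>>CC[C@:4]1(C)[C:7](=O)[C@H:9](OC)[C:8]1=O`. The step drawn here, read from left to right, is a [2+2] cycloaddition of two ketenes to a cyclobutane-1,3-dione. What do you see on the left? You see two ketenes. In one, C9 carries a methoxy group and a hydrogen and is double-bonded to C7, which holds a doubly bonded oxygen. In the other, C4 carries an ethyl group and a methyl group and is double-bonded to C8, which holds a doubly bonded oxygen of its own. And on the right? You see one molecule, built on a ring of four carbons. Which bonds are new? C9-C8 forms, and C7-C4 forms. What becomes of the two carbon-carbon double bonds of the ketenes? C9-C7 drops to a single bond, and C4-C8 drops to a single bond. Where do the groups end up? C7 and C8 are now the ketone carbons of the ring, and they stand opposite each other. C4 has the ethyl group, the methyl group, C7 and C8 as its neighbours, while C9 has the methoxy group, the hydrogen, C7 and C8. Both C4 and C9 are drawn with a defined configuration. All energies are electronic energies in the gas phase; a reaction energy is the difference between the separate, relaxed molecules of the two sides; one set of geometries, optimised at B3LYP-D3(BJ)/def2-SVP, serves both levels. This step's reaction energy is -36.4 kcal/mol at B3LYP-D3(BJ)/def2-SVP and -29.6 kcal/mol at B3LYP-D3(BJ)/def2-TZVP, a shift of +6.8 kcal/mol. For this class (52 counted steps), the shift has a median of +6.9 kcal/mol, eight of ten from +6.0 kcal/mol to +8.0 kcal/mol; this step is among those counted and lies inside that span. As to a further step of the class, add 6.9 kcal/mol to its reaction energy at B3LYP-D3(BJ)/def2-SVP to estimate the one at B3LYP-D3(BJ)/def2-TZVP, usually to within 1.1 kcal/mol, as far as that span reaches from the median; what the margin covers is the shift's spread among the counted steps, not the error of either level. On this step: -36.4 kcal/mol plus 6.9 kcal/mol gives -29.5 kcal/mol, against -29.6 kcal/mol at B3LYP-D3(BJ)/def2-TZVP, 0.1 kcal/mol away, inside the margin.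

How often such an estimate holds was counted on some computed cases of the class; for further cases it may hold less often.

On the same geometries the more reliable ωB97M-V/def2-TZVP gives this step a reaction energy of -37.0 kcal/mol.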